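`C[C:4](=[CH:7][CH-:10][N+:6](c1ccc([N+](=O)[O-])cc1)=[CH2:5])[CH3:1]>>C[C:4](/[CH:7]=[CH:10]\[N:6](c1ccc([N+](=O)[O-])cc1)[CH3:5])=[CH2:1]`

`C[C:4](=[CH:7][CH-:10][N+:6](c1ccc(Br)cc1)=[CH2:5])[CH3:1]>>C[C:4](/[CH:7]=[CH:10]\[N:6](c1ccc(Br)cc1)[CH3:5])=[CH2:1]`

Taken from left to right as drawn, each of the two reactions is a [1,6] shift of hydrogen from a methyl group, cis to the dipole on the far carbon of the vinyl group, to the methylene end of a vinyl azomethine ylide, giving an N-methyl-1-aminodiene.

Both the 4-nitrophenyl member and the 4-bromophenyl member use the same named atoms with the same numbers, and their drawings part at one group, the one on N6. Left-hand side first, for both members: N6 carries a positive formal charge and is double-bonded to the methylene carbon C5. C10, its other chain neighbour, carries the negative formal charge and is joined to C7, which is double-bonded to C4. C4 holds two methyl groups. One of them is C1, and H1 is one of its hydrogens. Right-hand side, again for both: the aminodiene, with N6 and C10 free of formal charge and C5 now a methyl group on N6 that carries the former H1. Bond changes, told once: H1-C5 forms. H1-C1 breaks. C1-C4 rises to a double bond. C7-C10 rises to a double bond. C4-C7 drops to a single bond. N6-C5 drops to a single bond. Now the changed group: a 4-nitrophenyl ring in the 4-nitrophenyl member, a 4-bromophenyl ring in the 4-bromophenyl member. On each side the ring is bonded directly to N6, an atom whose bonds change. The nitro group or bromine atom that tells the two rings apart stands at the para position, further off from the changing bonds.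

One definition serves both members: right-hand side less left-hand side, taken between the reactant and the product, each at its lowest located minimum; the reaction energies compared are electronic ones, from the single level B3LYP-D3(BJ)/def2-SVP; lower means more negative or less positive, and a lower member is named only where the two differ by more than 1.0 kcal/mol; reactants and products keep their gas-phase structures, and the solvent model is applied to these in a single-point calculation.

The 4-nitrophenyl member's reaction energy in the gas phase amounts to -28.4 kcal/mol, the 4-bromophenyl member's to -24.9 kcal/mol: a difference of 3.5 kcal/mol, and the 4-nitrophenyl member lies lower.

The reaction energies in a conductor-like polarizable continuum model of acetonitrile are -29.7 kcal/mol (the 4-nitrophenyl member) and -25.3 kcal/mol (the 4-bromophenyl member); the difference comes to 4.4 kcal/mol, and the lower value belongs to the 4-nitrophenyl member.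

On paper, the 4-bromophenyl member's reaction forwards and the 4-nitrophenyl member's backwards add up to an exchange, whose energy is the 4-bromophenyl member's reaction energy less the 4-nitrophenyl member's.

The shifts from the gas phase to the conductor-like model of acetonitrile are -1.3 kcal/mol (the 4-nitrophenyl member) and -0.4 kcal/mol (the 4-bromophenyl member); the difference between the two changes by 0.9 kcal/mol, from +3.5 kcal/mol to +4.4 kcal/mol.

In this class, where 58 pairs of 63 reactions are counted, 1.3 kcal/mol is the median size of a difference's change, 0.8 kcal/mol that of a reaction energy's shift; in eight pairs out of ten the change is 2.0 kcal/mol or less; of 51 pairs with a lower member in the gas phase, that member is still the lower in the conductor-like model of acetonitrile in 51, the other one in none, and the call is too close in none; the pairs counted for the class include this pair.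

If a further pair from the class is to be judged, carry the difference in the gas phase over unchanged; eight times out of ten the difference in the conductor-like model of acetonitrile lies within 2.0 kcal/mol of that; in 51 of the 51 ranked pairs the lower member stays the same; here the difference is no steadier than a single reaction energy, whose median shift is 0.8 kcal/mol against 1.3 kcal/mol; the accuracy of the continuum model is not what these counts test.

In this pair the difference changes by 0.9 kcal/mol, within the rule's 2.0 kcal/mol; the ranking is the same both times: the 4-nitrophenyl member lies lower in the gas phase and in the conductor-like model of acetonitrile.

How often such an estimate holds was counted on some computed cases of the class; for further cases it may hold less often.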